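A chlorine on one ring carbon and a methyl group on a carbonyl carbon are the things to read off the drawing: `Cl[C:3]1=[CH:2][CH:4]=[CH:7]C1.C[CH:6]=[O:1]>>C[C@@H:6]1[C@@:3]2(Cl)C[C@H:7]([CH:4]=[CH:2]2)[O:1]1`. As drawn, from left to right, this step is a hetero-Diels-Alder reaction of a diene with a heterodienophile.

The diene is `Cl[C:3]1=[CH:2][CH:4]=[CH:7]C1`, a chlorocyclopentadiene: a five-membered carbon ring with one double bond between C3 and C2 and the other between C4 and C7. C2 and C4 are the inner carbons of the diene, and each carries one hydrogen. Its two ends are C3 and C7. C3 carries the chlorine and no hydrogen, C7 carries one hydrogen, and a methylene group links C3 to C7 to complete the ring. The heterodienophile is `C[CH:6]=[O:1]`, acetaldehyde. Its carbon C6 carries the methyl group and one hydrogen, and its oxygen O1 carries nothing beyond the double bond to C6.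

Two bonds form. C3-C6 is a new bond from the chlorine-bearing ring carbon to the aldehyde carbon, and C7-O1 is a new bond from the other end of the diene to the oxygen. Four bonds change order in the same step: C3-C2 drops to a single bond, C4-C7 drops to a single bond, C6-O1 drops to a single bond, and C2-C4 rises to a double bond. At the saddle point the reacting atoms form a ring of six atoms, and the transition state is endo.

The product `C[C@H:6]1[O:1][C@H:7]2[CH:4]=[CH:2][C@:3]1(Cl)C2` is bicyclic. A new six-membered ring runs through C3, C6, O1, C7, C4 and C2, and the methylene group bridges it between C3 and C7. C3 is now a saturated carbon holding the chlorine, C6 is a saturated carbon holding the methyl group, and O1 is an ether oxygen between C6 and C7.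

On geometries from B3LYP-D3(BJ)/def2-SVP throughout: electronic energies in the gas phase, with barriers from the separated molecules. Between M06-2X/def2-TZVP and ωB97M-V/def2-TZVP this step's barrier moves by -0.7 kcal/mol: from 21.2 kcal/mol to 20.5 kcal/mol. The class's own record, 638 steps computed alike: a median move of -0.2 kcal/mol, eight of ten from -1.2 kcal/mol to +0.8 kcal/mol: this step lies inside that span. Between M06-2X/def2-TZVP and ωB97M-V/def2-TZVP the class's median move is small, -0.2 kcal/mol: on a next step of this class computed alike it is the allowance that counts: 1.0 kcal/mol around the barrier at M06-2X/def2-TZVP with the median added, as in eight of ten or more of these steps. Tried on this step: 21.0 kcal/mol expected, 20.5 kcal/mol found at ωB97M-V/def2-TZVP: off by 0.5 kcal/mol, inside the allowance.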